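`[H]/N=[CH:3]/C.C=[CH:4][N:1](N)N`

A methyl group, H3 and a double bond to an imine nitrogen surround C3, while a methylene end, joined by a double bond, and N1 sit on C4, in the step `[H]/N=[CH:3]/C.C=[CH:4][N:1](N)N>>[H]/N=[C:3](/C)[N:1](N)N.C=[CH2:4]`. A carbon-hydrogen bond forms, a carbon-nitrogen bond forms, a carbon-hydrogen bond breaks and a carbon-nitrogen bond breaks: this pattern the step shares with the other members of its class, steps that start from two molecules, all from a public data set, all recomputed alike. Of a structure only the changing bonds, and which of them have an atom in common, decide on membership; 9 non-hydrogen atoms is the largest member's size. The molecule that holds C3 is ethanimine, `[H]/N=[CH:3]/C`, and its imine nitrogen bears one hydrogen. The partner, `C=[CH:4][N:1](N)N`, is a chain of three nitrogens with a vinyl group on the central one, N1, so that N1 carries two amino groups. C4 is the vinyl carbon bound to N1, and it bears one hydrogen of its own. C3-H3 breaks in the imine and N1-C4 breaks in the partner. H3-C4 forms and C3-N1 forms, each joining the two molecules. At the saddle point the reacting atoms C3, H3, C4 and N1 form a ring of four atoms, with H3 between C3 and C4 and with N1 between C4 and C3. C3-N1 is the new bond of `[H]/N=[C:3](/C)[N:1](N)N`, where C3 bears the methyl group, the imine nitrogen and N1 with its two amino groups. H3-C4 is the new bond of ethene, `C=[CH2:4]`, where C4 bears the former H3 beside its own hydrogen. The geometries come from B3LYP-D3(BJ)/def2-SVP; the barriers, electronic energies in the gas phase, count from the separated molecules. +0.7 kcal/mol: by so much this step's barrier moves from M06-2X/def2-TZVP, 80.2 kcal/mol, to ωB97M-V/def2-TZVP, 80.9 kcal/mol. In its class, 60 steps computed alike, the same change comes to +1.0 kcal/mol in the median and to between -0.5 kcal/mol and +1.5 kcal/mol in eight of ten: this step lies inside that span. The class's median move, +1.0 kcal/mol, is smaller than the allowance, so it is the allowance that counts; the barrier at ωB97M-V/def2-TZVP of a next step computed alike is estimated by its barrier at M06-2X/def2-TZVP with the class's median added, give or take 1.5 kcal/mol: of the steps counted, eight of ten or more bear that out. Left as it stands, this step's 80.2 kcal/mol at M06-2X/def2-TZVP lies 0.7 kcal/mol from its barrier at ωB97M-V/def2-TZVP; the class's median added gives a sum of 81.2 kcal/mol, 0.3 kcal/mol away: within the allowance. This step belongs to the 60 steps counted.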